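The groups next to the reacting atoms can be read off `COC(OC)[C@@H:7](C)[OH:9].C[CH:6]=[O:2]>>COC(OC)[C:7](C)=[O:9].C[CH2:6][OH:2]` as drawn: C7 carries a methyl group and a dimethoxymethyl group, and C6 carries a methyl group. As drawn, from left to right, this step is an uncatalysed transfer of two hydrogens from an alcohol to a carbonyl group.

The alcohol on the left is a chain of three carbons, with a methyl group at one end, C7 in the middle, and at the other end a carbon bearing two methoxy groups and one hydrogen. Besides these two carbon neighbours, C7 bears the hydroxyl oxygen O9 and the hydrogen H7, and with four different substituents it is a stereocentre as drawn. The hydroxyl hydrogen H9 is bonded to O9. The carbonyl partner is acetaldehyde, in which C6 bears its methyl group and one hydrogen and is doubly bonded to O2. Neither methoxy group has a bond on the list of changes, and neither methyl group has one. Two bonds break: H7-C7 at the alcohol carbon and O9-H9 at the hydroxyl group. Two bonds form: H7-C6 and H9-O2. The hydrogen taken from carbon C7 arrives at carbon C6, and the hydrogen taken from oxygen O9 arrives at oxygen O2. C7-O9 rises to a double bond, and C6-O2 drops to a single bond. The products are a ketone, in which C7 bears O9 as its carbonyl oxygen and is a stereocentre no more, and ethanol, in which C6 bears the former H7 and O2 bears the former H9.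

Geometries from B3LYP-D3(BJ)/def2-SVP; on them electronic energies in the gas phase, barriers from the separated molecules. The barrier of this step: 18.7 kcal/mol at B3LYP-D3(BJ)/def2-SVP; 23.9 kcal/mol at B3LYP-D3(BJ)/def2-TZVP; the move, +5.2 kcal/mol. That move has a median of +5.4 kcal/mol in its class (51 steps computed alike) and runs from +4.7 kcal/mol to +6.1 kcal/mol in eight of ten: this step lies inside that span. The barrier at B3LYP-D3(BJ)/def2-SVP with the class's median added came within 0.7 kcal/mol of the barrier at B3LYP-D3(BJ)/def2-TZVP in eight of ten or more of these steps: allow for as much on a next step of the class. For this step the sum is 24.1 kcal/mol and the barrier at B3LYP-D3(BJ)/def2-TZVP 23.9 kcal/mol: 0.2 kcal/mol apart, within the allowance; taken as it is, the barrier at B3LYP-D3(BJ)/def2-SVP misses that at B3LYP-D3(BJ)/def2-TZVP by 5.2 kcal/mol; this step is itself among the 51 steps counted.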